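`F[C:7]([CH:8]=[CH2:9])=[CH2:4].O=C[C:6](Cl)=[CH2:5]`

Bonds to keep straight for this step: C9-C6 forms and C4-C5 forms. Those are the only two new bonds, and nothing breaks outright. Inside the diene, C9-C8 drops to a single bond, C7-C4 drops to a single bond, and C8-C7 rises to a double bond. In the other molecule, C6-C5 drops to a single bond.

The diene is `F[C:7]([CH:8]=[CH2:9])=[CH2:4]`, with fluorine on the inner carbon C7 and the two methylene ends C4 and C9. Its partner is `O=C[C:6](Cl)=[CH2:5]`, where C6 carries both the chlorine and the aldehyde group and C5 is a plain methylene end. The product `O=C[C@@:6]1(Cl)[CH2:9][CH:8]=[C:7](F)[CH2:4][CH2:5]1` is a cyclohexene. C6 has become a fully substituted carbon bearing chlorine, the aldehyde group and two ring carbons, and the fluorine stays on the ring double bond. Connectivity check for later: the substituted C6 goes to C9, the diene end away from fluorine, and C5 goes to C4, the end next to C7.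

At the saddle point the reacting atoms form a ring of six atoms, the diene is s-cis, and the approach is endo. The saddle point and the minima on both sides were optimised at B3LYP-D3(BJ)/def2-SVP in the gas phase; every other level below is a single point on those structures.

Open questions: how high is the barrier at the geometry's own level, what does each other level give, and how does the reaction energy come out alongside?

Convention before any energy: barriers are counted from the separated molecules; unless something else is named they are given in electronic energy, in the gas phase, at B3LYP-D3(BJ)/def2-SVP. On its own structures the calculation gives an 8.2 kcal/mol barrier in electronic energy above the separated molecules at B3LYP-D3(BJ)/def2-SVP in the gas phase. Next to it stands a reaction energy in electronic energy between the separate, relaxed molecules of the two sides at B3LYP-D3(BJ)/def2-SVP in the gas phase that comes to -47.8 kcal/mol.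

Now the other levels, one name after another. Same basis set, next name: a 6.4 kcal/mol barrier in electronic energy above the separated molecules at PBE0-D3(BJ)/def2-SVP//B3LYP-D3(BJ)/def2-SVP in the gas phase is what comes out. As for the shift, set against B3LYP-D3(BJ)/def2-SVP, PBE0-D3(BJ)/def2-SVP//B3LYP-D3(BJ)/def2-SVP lowers the barrier, counted from the separated molecules, by 1.8 kcal/mol, both in electronic energy in the gas phase. With the triple-zeta set I note an 8.9 kcal/mol barrier in electronic energy above the separated molecules at PBE0-D3(BJ)/def2-TZVP//B3LYP-D3(BJ)/def2-SVP in the gas phase. Here set against B3LYP-D3(BJ)/def2-SVP, PBE0-D3(BJ)/def2-TZVP//B3LYP-D3(BJ)/def2-SVP moves the barrier, counted from the separated molecules, by 0.6 kcal/mol, which counts as about the same, both in electronic energy in the gas phase.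

Then the range-separated family, starting on the geometry's basis set. Set against B3LYP-D3(BJ)/def2-SVP, ωB97X-D/def2-SVP//B3LYP-D3(BJ)/def2-SVP raises the barrier, counted from the separated molecules, by 4.4 kcal/mol, both in electronic energy in the gas phase. With the Pople-type set, set against B3LYP-D3(BJ)/def2-SVP, ωB97X-D/6-311+G(d,p)//B3LYP-D3(BJ)/def2-SVP raises the barrier, counted from the separated molecules, by 5.8 kcal/mol, both in electronic energy in the gas phase. The remaining level yields a 16.2 kcal/mol barrier in electronic energy above the separated molecules at ωB97M-V/def2-TZVP//B3LYP-D3(BJ)/def2-SVP in the gas phase. Its shift: set against B3LYP-D3(BJ)/def2-SVP, ωB97M-V/def2-TZVP//B3LYP-D3(BJ)/def2-SVP raises the barrier, counted from the separated molecules, by 7.9 kcal/mol, both in electronic energy in the gas phase. The same single points return a reaction energy in electronic energy between the separate, relaxed molecules of the two sides at ωB97M-V/def2-TZVP//B3LYP-D3(BJ)/def2-SVP in the gas phase that comes to -48.5 kcal/mol.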